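What do the drawn structures alone tell? The reactant `CO[C:8]1([O:6]C)[NH:5][CH:9]1N` holds a ring of three atoms: C8, N5 and C9. C8 carries two methoxy groups, one of them through O6. N5 carries a hydrogen. C9 carries a hydrogen and an amino group. The product `[H]/[N:5]=[C:8](\OC)[CH:9](N)[O:6]C` is an open chain, and in it the methoxy oxygen O6 stands on C9.

Which bonds must change to get there? C9-N5 breaks, and with it the small ring opens. C8-O6 breaks and C9-O6 forms, so the methoxy group moves from one carbon to its neighbour. C8-N5 rises to a double bond. At the saddle point the reacting atoms N5, C8, O6 and C9 form a ring of four atoms.

A barrier for such a step means nothing until its conventions are fixed. Which level gave the geometries, and from where is the barrier counted? For this text, what follows is electronic energy at B3LYP-D3(BJ)/def2-SVP in the gas phase wherever nothing else is named, with each barrier counted from the minimum at the reactant end of the path. The other levels are single points on those same structures.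

Two questions are then open. How much does the barrier move when the level changes? And which way does each change go?

Take the levels by name, beginning with the one that keeps the basis set of the geometries. According to the calculation, set against B3LYP-D3(BJ)/def2-SVP, B3LYP/def2-SVP//B3LYP-D3(BJ)/def2-SVP moves the barrier, counted from the minimum at the reactant end of the path, by 0.5 kcal/mol, which counts as about the same, both in electronic energy in the gas phase. The remaining level comes next, and there the calculation finds that, set against B3LYP-D3(BJ)/def2-SVP, M06-2X/def2-TZVP//B3LYP-D3(BJ)/def2-SVP raises the barrier, counted from the minimum at the reactant end of the path, by 7.7 kcal/mol, both in electronic energy in the gas phase.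

How high, then, does the saddle point stand above its reactant minimum in each case? The calculation gives the answer level by level: keeping the structures of the saddle point and of the minima on both sides as B3LYP-D3(BJ)/def2-SVP gave them, the barrier in electronic energy above the minimum at the reactant end of the path in the gas phase is 29.9 kcal/mol at B3LYP-D3(BJ)/def2-SVP, 30.4 kcal/mol at B3LYP/def2-SVP and 37.5 kcal/mol at M06-2X/def2-TZVP.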